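What did the forecaster have in hand, and what was missing? It had the drawn reaction, `[H]/N=[C:9](\[N:4](C)[C:1](N)=O)[CH:2](C)O>>C[CH:2](O)[C:1](N)=O.C[N:4]=[C:9]=N`, the list of bonds that change, and the question. It had no length, no bond order and no energy from any calculation.

The structures themselves say this much. In the reactant `[H]/N=[C:9](/[CH:2](C)O)[N:4](C)[C:1](N)=O`, N4 carries a methyl group and is bonded both to C1 and to C9. C9 in turn is bonded to C2, the carbon that bears the hydroxyl group. In the products, `C[CH:2](O)[C:1](N)=O` and `C[N:4]=[C:9]=N`, C2 is bonded to C1. Between the two pictures C2-C1 forms, C2-C9 breaks and N4-C1 breaks. The reacting atoms C1, N4, C9 and C2 make a ring of four atoms at the transition state.

How high should such a barrier be? The forecaster reasoned that an exchange of sigma bonds around four centres is electronically unfavourable. It reasoned that a carbon-carbon bond and a carbon-nitrogen bond would both have to be given up before the new carbon-carbon bond could pay much back. The forecaster thought that the hydroxyl group on C2 might steady whatever character develops there, and that C1 could take up electron density from C2. It also expected the growing pi bonding between N4 and C9 to give some relief. Even with these helps, the barrier was expected to be very high.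

What about the geometry? The forecaster argued that the small ring should keep the new C2-C1 contact tight, and it expected C2-C9 to be clearly stretched. The forecaster judged both lengths to lie about in the middle between bonded and non-bonded values. It assumed that the products would lie above the reactant, and it concluded that the transition state would be late.

The saddle point and the energies are the RGD1 data set's: electronic energies at B3LYP-D3/TZVP in the gas phase, each side as the set optimised it, each molecule on its own. The set assigned the saddle point to this reaction with a trained classifier and reports no path followed from it at a DFT level. Bond orders (Wiberg, IAO basis) and IAO charges are ours, at B3LYP-D3(BJ)/def2-SVP on the set's geometries.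

The first thing to know is where the two carbon-carbon contacts stand at the saddle point. The optimised structure has C2-C1 at 2.03 Å at the transition state. On this contact, the forecast of 2.00 Å for C2-C1 was 0.03 Å too short, which counts as a hit. What of the bond that C2 gives up? The same structure shows C2-C9 at 2.34 Å. The forecast of 2.10 Å for C2-C9 was 0.24 Å too short. The third side of the ring is N4-C1 at 1.53 Å.

Lengths alone do not say what share of its change each bond has made, and for that the bond orders have to be asked. The analysis finds C2-C1 with a bond order of 0.43, C2-C9 with a bond order of 0.19 and N4-C1 with a bond order of 0.74. The remaining side of the ring, which is kept in both pictures, is N4-C9 with a bond order of 1.52. Turned into shares: C2-C9 stands at 80% of its change in bond order, and C2-C1 stands at 47% of its change in bond order. For the carbon-nitrogen bond, N4-C1 stands at 29% of its change in bond order. On these shares, the guess that this bond would be given up before the new bond could pay much back does not hold: N4-C1 lags behind C2-C1. How evenly are these spread? The measure for that is a synchronicity of 0.73 at the transition state. And the mean: the three forming and breaking bonds have made 52% of their change in bond order on average at the transition state. As for where the saddle point lies between the two sides, the blind forecast that the transition state would be late does not hold: the saddle point is central.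

That leaves the energies. What separates the two sides is a 19.6 kcal/mol reaction energy. For the way back there is a reverse barrier above the separate products that comes to 73.0 kcal/mol. In the forward direction the calculation gives a barrier above the reactant that comes to 92.6 kcal/mol. Set against that number, the blind forecast of 85.0 kcal/mol for the barrier was 7.6 kcal/mol too low.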